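`CO[B:8](OC)[C@@H:2]1[CH:3]=[CH:1][C:5](C(F)(F)F)=[CH:9]1`

We start at the carbon that carries the boron. C2 is the one saturated carbon of the ring, and it bears a hydrogen and B8, a boron with two methoxy groups. Its ring neighbours are C3 and C9, and each of them carries a hydrogen and stands in a double bond: C3 to C1, C9 to C5. C5 bears the trifluoromethyl group and is also joined to C1, so a ring of five carbons closes. Now we write the whole step down: `CO[B:8](OC)[C@@H:2]1[CH:3]=[CH:1][C:5](C(F)(F)F)=[CH:9]1>>CO[B:8](OC)[C@H:3]1[CH:2]=[CH:9][C:5](C(F)(F)F)=[CH:1]1`.

On the right-hand side, B8 stands on C3. We read the changes off the two drawings: B8-C3 forms and B8-C2 breaks. C3-C1 drops to a single bond, and so does C5-C9. C2-C9 rises to a double bond, and so does C1-C5.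

The step drawn here, read from left to right, is a [1,5]-sigmatropic shift of a boryl group around a cyclopentadiene ring. The two sides of this step are mirror images of one molecule, which a drawing without stereo marks does not show: the step is degenerate.

How high is the saddle point between the two sides? Which number does each level give for it, and how far do those numbers lie from the one at the level of the geometry? The saddle point and the minima on both sides are optimised at B3LYP-D3(BJ)/def2-SVP, and every other level is a single point on those geometries. The setting, unless another is named: electronic energy, B3LYP-D3(BJ)/def2-SVP, the gas phase, with a barrier measured from the reactant at its lowest located minimum.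

For the passage of B8 from C2 to C3, the calculation arrives at a 13.7 kcal/mol barrier in electronic energy above the reactant at its lowest located minimum at B3LYP-D3(BJ)/def2-SVP in the gas phase. Next comes a 12.8 kcal/mol barrier in electronic energy above the reactant at its lowest located minimum at M06-2X/6-311+G(d,p)//B3LYP-D3(BJ)/def2-SVP in the gas phase. The remaining single point gives an 11.8 kcal/mol barrier in electronic energy above the reactant at its lowest located minimum at M06-2X/6-31G(d)//B3LYP-D3(BJ)/def2-SVP in the gas phase.

Now the two ends of the path. At the level of the geometry we have a reaction energy of 0.0 kcal/mol in electronic energy between the reactant and the product, each at its lowest located minimum at B3LYP-D3(BJ)/def2-SVP in the gas phase. The first single point gives a reaction energy of 0.1 kcal/mol in electronic energy between the reactant and the product, each at its lowest located minimum at M06-2X/6-311+G(d,p)//B3LYP-D3(BJ)/def2-SVP in the gas phase. The second gives a reaction energy of 0.1 kcal/mol in electronic energy between the reactant and the product, each at its lowest located minimum at M06-2X/6-31G(d)//B3LYP-D3(BJ)/def2-SVP in the gas phase.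

Back to the saddle point, and to the distance between the levels. From B3LYP-D3(BJ)/def2-SVP to M06-2X/6-311+G(d,p)//B3LYP-D3(BJ)/def2-SVP the barrier, counted from the reactant at its lowest located minimum, moves by 0.9 kcal/mol: the two values count as about the same; both barriers are in electronic energy in the gas phase. For the remaining level, from B3LYP-D3(BJ)/def2-SVP to M06-2X/6-31G(d)//B3LYP-D3(BJ)/def2-SVP the barrier, counted from the reactant at its lowest located minimum, falls by 1.9 kcal/mol; both barriers are in electronic energy in the gas phase.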